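To see which bonds have to be made and broken, start from the step as drawn: `Fc1c(F)c(F)c(/[CH:6]=[CH:9]/[CH:4]=[CH:3]\[CH:1]=[CH2:7])c(F)c1F>>Fc1c(F)c(F)c([C@H:6]2[CH2:7][CH:1]=[CH:3][CH:4]=[CH:9]2)c(F)c1F`. The step drawn here, read from left to right, is a 6 pi electrocyclic ring closure. The one bond to be made is C7-C6, and it joins the two ends of a six-carbon chain. All the other changes are shifts between single and double bonds inside that chain, so no bond breaks outright and no atom leaves or arrives.

Read along the chain, the reactant runs C6, C9, C4, C3, C1, C7. Three double bonds are drawn, C9-C6, C3-C4 and C7-C1, and two single bonds stand between them, C4-C9 and C1-C3. C9-C6 is drawn trans, and the middle double bond, C3-C4, is drawn cis. C7 is a bare methylene end with two hydrogens. C9, C4, C3 and C1 each carry one hydrogen and nothing else beyond their chain neighbours. C6 is the one substituted chain end: it carries one hydrogen and a pentafluorophenyl group, a benzene ring with fluorine on all five carbons that are free of the chain.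

In the same step as the closure, C9-C6 drops to a single bond, C3-C4 drops to a single bond, and C7-C1 drops to a single bond. C4-C9 rises to a double bond, and C1-C3 rises to a double bond. No bond of the pentafluorophenyl group changes, and the bond from C6 to that group stays in place.

The product is an isomer of the reactant with a new six-membered carbon ring, closed by C7-C6. C7 is now a ring methylene, and C6 is a saturated ring carbon bearing hydrogen and the pentafluorophenyl group, a stereocentre drawn as one of its two mirror-image forms.

In this class one molecule passes through the saddle point; level, geometries and harmonic frequencies: B3LYP-D3(BJ)/def2-SVP; an ideal gas, 298.15 K, 1 atm; barriers count from the reactant at its lowest located minimum. From electronic to Gibbs free energy a barrier adds three changes: zero-point energy, thermal enthalpy, and entropy times minus the temperature. The barrier goes from 28.6 kcal/mol in electronic energy to 29.0 kcal/mol in free energy: by +0.4 kcal/mol. The entropy term alone comes to +1.4 kcal/mol: a single molecule keeps its translation and nearly all its rotation on the way to the saddle point. Over 173 counted reactions of the class: a median of +0.8 kcal/mol, 0.0 kcal/mol to +1.3 kcal/mol for four in five; here it lies inside that range. What to try on a further reaction of the class: add 0.8 kcal/mol, allow a margin of 0.8 kcal/mol; at least four cases in five stayed inside that. This reaction's own sum, 29.4 kcal/mol, misses the computed 29.0 kcal/mol by 0.4 kcal/mol: inside the margin.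

How often such an estimate holds was counted on some computed cases of the class; for further cases it may hold less often.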